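What happens at the reacting atoms of the step `COc1cccc([C:6]#[N+:5][O-:1])c1.C1[CH:7]=[CH:8]1>>COc1cccc([C:6]2=[N:5][O:1][C@@H:8]3C[C@H:7]23)c1`, and how high is its barrier?

C6, the carbon of the nitrile oxide `COc1cccc([C:6]#[N+:5][O-:1])c1`, carries a benzene ring, and that ring bears a methoxy group meta to C6. C6 is triply bonded to N5, and N5 is bonded to O1; N5 bears a formal positive charge and O1 a formal negative charge. The alkene `[CH:8]1=[CH:7]C1` is a three-membered ring: C7 and C8 are joined by the double bond, each bears one hydrogen, and both are bonded to the same methylene carbon, which takes no part in the bonds that change.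

As drawn, from left to right, this step is a 1,3-dipolar cycloaddition of a nitrile oxide to an alkene.

The ends of the nitrile oxide, C6 and O1, meet the two alkene carbons. Two bonds form in the same step: C6-C7 and O1-C8. C6-N5 drops to a double bond, and C7-C8 drops to a single bond. The formal charges on N5 and O1 are gone in the product `COc1cccc([C:6]2=[N:5][O:1][C@@H:8]3C[C@H:7]23)c1`. Its new five-membered ring holds C6, N5, O1, C8 and C7, and it shares C7 and C8 with the three-membered ring. C6 now bears the benzene ring, C7 and a double bond to N5. O1 now bears N5 and C8. C7 and C8 each still bear one hydrogen and the methylene carbon.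

Barriers from the separated molecules, in electronic energy, in the gas phase, on geometries optimised at B3LYP-D3(BJ)/def2-SVP. This step's barrier reads 5.4 kcal/mol at B3LYP-D3(BJ)/def2-SVP and 7.7 kcal/mol at B3LYP-D3(BJ)/def2-TZVP, a move by +2.3 kcal/mol. For that change the class's median is +2.9 kcal/mol over 1,453 steps computed alike; eight of ten lie between +2.1 kcal/mol and +4.0 kcal/mol; this step lies inside that span. For a next step of this class computed alike: add the class's median to the barrier at B3LYP-D3(BJ)/def2-SVP and allow for 1.1 kcal/mol: so near the sum came to the barrier at B3LYP-D3(BJ)/def2-TZVP in eight of ten or more of these steps. Held against this step: the sum, 8.3 kcal/mol, lies 0.6 kcal/mol from the barrier at B3LYP-D3(BJ)/def2-TZVP, 7.7 kcal/mol: inside the allowance.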